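In `CS[C:6](=[S:4])[O:3][CH2:1][CH2:7]c1ncco1>>CS[C:6]([SH:4])=[O:3].c1coc([CH:7]=[CH2:1])n1`, H7-S4 forms. In the same step H7-C7 breaks and C1-O3 breaks. The step drawn here, read from left to right, is a Chugaev elimination.

The reactant, `CS[C:6](=[S:4])[O:3][CH2:1][CH2:7]c1ncco1`, is a dithiocarbonate ester built around C6. This carbon bears three groups: a methylsulfanyl group, the doubly bonded sulfur S4 and the singly bonded oxygen O3. From O3 a chain of two carbons runs on. C1 is a methylene carbon joined to O3, and C7 is a second methylene carbon joined to C1. C7 holds H7 and one further hydrogen, and it is bonded to an oxazole ring, a five-membered ring with one oxygen and one nitrogen, at the ring carbon that stands between those two ring atoms. No bond of the oxazole ring stands among those that change, and the methylsulfanyl group keeps its bond to C6.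

The hydrogen H7 passes from C7 to S4, while O3 parts from C1. At the saddle point the reacting atoms form a ring of six atoms: H7, S4, C6, O3, C1 and C7. The single molecule gives two. In `CS[C:6](=[O:3])[SH:4]`, S4 bears the former H7, C6-S4 drops to a single bond, and O3-C6 rises to a double bond. In `[CH2:1]=[CH:7]c1ncco1`, C7-C1 rises to a double bond, which gives a vinyl group on the oxazole ring.

Geometries from B3LYP-D3(BJ)/def2-SVP; on them electronic energies in the gas phase, barriers from the reactant at its lowest located minimum. Between B3LYP-D3(BJ)/def2-SVP and B3LYP-D3(BJ)/def2-TZVP this step's barrier moves by -2.5 kcal/mol: from 39.5 kcal/mol to 37.0 kcal/mol. Among the 73 steps of its class computed alike the median move is -1.6 kcal/mol; between -2.3 kcal/mol and -0.9 kcal/mol lie eight of ten: this step lies under the lower end of that span. What to allow for on a next step of this class computed alike: 0.7 kcal/mol around the barrier at B3LYP-D3(BJ)/def2-SVP with the class's median added, as in eight of ten or more of these steps. This step's own sum, 37.9 kcal/mol, misses its barrier at B3LYP-D3(BJ)/def2-TZVP by 0.9 kcal/mol: more than the allowance; without the median added the miss is 2.5 kcal/mol; this step is itself among the 73 steps counted.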